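Which bonds change in `COc1cccc([C:1](=[CH2:3])[CH2:7][O:5][C:4](OC)=[S:8])c1>>COc1cccc([C:1]([CH2:3][S:8][C:4](OC)=[O:5])=[CH2:7])c1`, and how high is the barrier of this step?

In the reactant `[CH2:3]=[C:1]([CH2:7][O:5][C:4](=[S:8])OC)c1cccc(OC)c1`, C1 bears a phenyl ring with a methoxy group meta to the point of attachment, and C1 is doubly bonded to C3, a methylene end with two hydrogens. C1 also holds C7, a methylene carbon with two hydrogens that links it to O5. O5 is singly bonded to C4, which bears a methoxy group of its own and a double bond to S8, the terminal atom of this chain.

As drawn, from left to right, this step is a concerted [3,3] rearrangement of an O-allylic thiono compound to the S-allylic thiolo compound.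

At the two ends of the chain of reacting atoms, S8-C3 forms, and in its middle O5-C7 breaks. In the unit of oxygen, carbon and sulfur, C4-O5 rises to a double bond and S8-C4 drops to a single bond. In the allylic unit, C7-C1 rises to a double bond and C1-C3 drops to a single bond. At the saddle point the reacting atoms form a ring of six atoms, in a chair shape. In the product `[CH2:7]=[C:1]([CH2:3][S:8][C:4](=[O:5])OC)c1cccc(OC)c1`, C3 is a methylene carbon bearing S8, C7 is the methylene end, and C4 is a carbonyl carbon with O5 as its carbonyl oxygen.

Counted from the reactant at its lowest located minimum: electronic energies, gas phase, geometries from B3LYP-D3(BJ)/def2-SVP throughout. Between M06-2X/def2-TZVP and ωB97M-V/def2-TZVP this step's barrier moves by -1.0 kcal/mol: from 32.2 kcal/mol to 31.2 kcal/mol. Eight of ten of the 201 steps of its class computed alike show a move between -1.5 kcal/mol and -0.6 kcal/mol, with a median of -1.1 kcal/mol: this step lies inside that span. What carries over to a next step computed alike is the barrier at M06-2X/def2-TZVP plus the class's median, with an allowance of 0.5 kcal/mol, as an estimate of the barrier at ωB97M-V/def2-TZVP: the sum lay that near in eight of ten or more of the steps counted. Taken as it is, this step's barrier at M06-2X/def2-TZVP misses the one at ωB97M-V/def2-TZVP by 1.0 kcal/mol; once the median is added the distance is 0.1 kcal/mol (the sum: 31.1 kcal/mol): within the allowance. This step belongs to the 201 steps counted.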